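The bonds that have to be made, and those that give up bond order, carry the atom labels of `COC(=O)[C:4]#[N+:1][N-:2]C.FC(F)(F)[C:7]#[CH:6]>>COC(=O)[c:4]1[n:1][n:2](C)[c:7](C(F)(F)F)[cH:6]1`. The step drawn here, read from left to right, is a 1,3-dipolar cycloaddition of a nitrile imine to an alkyne. Two bonds form, C4-C6 and N2-C7, and none breaks. The nitrile imine is a chain of three heavy atoms: C4 is triple-bonded to N1, and N1 is single-bonded to N2. N1 carries the formal positive charge and N2 the formal negative charge. C4 bears a methyl ester group, attached through its carbonyl carbon, and N2 bears a methyl group. C4 and N2 are the two ends of this chain, and each end takes up one new bond. The alkyne is terminal: C7 and C6 are joined by a triple bond, C7 bears a trifluoromethyl group, and C6 bears a single hydrogen. Of the two ways to pair the ends of the two molecules, the one drawn joins the ester-bearing carbon to the hydrogen-bearing carbon and the methyl-bearing nitrogen to the trifluoromethyl-bearing carbon. C4-N1 and C6-C7 are triple bonds in the reactants, and the order of each goes down in the product. The atoms N1 and N2 stay bonded to each other. The product is a pyrazole, whose new five-membered ring runs through C4, N1, N2, C7 and C6, and both formal charges are gone from its drawing. In that ring C4 keeps the ester group, N2 the methyl group, C7 the trifluoromethyl group and C6 its hydrogen, while N1 bears only its two ring bonds. Electronic energies in the gas phase, barriers from the complex of the two partners; both levels on geometries from B3LYP-D3(BJ)/def2-SVP. The barriers here count from the complex to which the two molecules first bind: at B3LYP-D3(BJ)/def2-SVP it lies 6.4 kcal/mol below them, and from them the barrier would read -1.2 kcal/mol, a negative number. The depth of the complex is no sharp number here: in a double-zeta basis close partners borrow each other's basis functions, and that lowers both the complex and the transition state by a few kcal/mol against the separated molecules. From B3LYP-D3(BJ)/def2-SVP to ωB97M-V/def2-TZVP this step's barrier goes from 5.2 kcal/mol to 7.5 kcal/mol: by +2.3 kcal/mol. The 153 steps of its class computed alike show +1.8 kcal/mol in the median for that change, eight of ten between +0.7 kcal/mol and +2.9 kcal/mol: this step lies inside that span. Add the class's median to a barrier at B3LYP-D3(BJ)/def2-SVP: in eight of ten or more of these steps the sum lay within 1.1 kcal/mol of the barrier at ωB97M-V/def2-TZVP; on a next step of the class allow for as much. For this step too the sum came within the allowance: 7.0 kcal/mol, 0.5 kcal/mol from its barrier at ωB97M-V/def2-TZVP; taken as it is, the barrier at B3LYP-D3(BJ)/def2-SVP misses that at ωB97M-V/def2-TZVP by 2.3 kcal/mol; this step is one of the 153 steps counted.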